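`C[N:2]=[N+:7]=[N-:8].COC(C[C:4]#[CH:5])OC`

The ring in which the bonds change has five atoms: N2, N7 and N8 of the azide `C[N:2]=[N+:7]=[N-:8]`, and C4 and C5 of the alkyne `[CH:5]#[C:4]CC(OC)OC`. What can be read from these two drawings alone? N2 carries the methyl group and N8 is the terminal nitrogen. C4 carries the chain that ends in two methoxy groups, and C5 carries a hydrogen. Closing the ring takes two new bonds, one at each end of the azide, and the two ends can meet the alkyne in two ways.

On the substituted carbon at substituted nitrogen path, N2-C4 and N8-C5 form: `C[N:2]=[N+:7]=[N-:8].COC(C[C:4]#[CH:5])OC>>COC(C[c:4]1[n:2](C)[n:7][n:8][cH:5]1)OC`. On the substituted carbon at terminal nitrogen path, N2-C5 and N8-C4 form: `C[N:2]=[N+:7]=[N-:8].COC(C[C:4]#[CH:5])OC>>COC(C[c:4]1[n:8][n:7][n:2](C)[cH:5]1)OC`. The products are two different triazoles. In `COC(Cc1cnnn1C)OC` the methyl-bearing nitrogen is bonded to the ring carbon with the chain. In `COC(Cc1cn(C)nn1)OC` it is bonded to the ring carbon with the hydrogen.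

What has to be known before anything is claimed about this fork? How long are the new bonds at each transition state? How high is each barrier? Can the two barriers be told apart at all? A drawing answers none of these, and each one needs its own evidence. For the charges further on, the charges are IAO charges and the bond orders are of Wiberg's kind, in the IAO basis, at B3LYP-D3(BJ)/def2-SVP.

Start with the geometry. Are the two new bonds of one length on the path that joins the two substituted atoms? N2-C4 at the transition state of the substituted carbon at substituted nitrogen path, 2.24 Å, is longer than N8-C5, 2.12 Å. The same question has to be put to the other path, with its own pair of atoms. N2-C5 at the transition state of the substituted carbon at terminal nitrogen path, 2.18 Å, and N8-C4, 2.20 Å, are about the same.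

Now the energies, and a convention is needed for them: unless the sentence names something else, read every energy as electronic energy at ωB97M-V/def2-TZVP on geometries from B3LYP-D3(BJ)/def2-SVP in the gas phase and every barrier as measured from the separated molecules. Both paths start from the same two molecules, and that makes their barriers directly comparable. How high are they? The barrier in electronic energy above the separated molecules at ωB97M-V/def2-TZVP//B3LYP-D3(BJ)/def2-SVP in the gas phase on the substituted carbon at terminal nitrogen path, 19.8 kcal/mol, and that on the substituted carbon at substituted nitrogen path, 19.2 kcal/mol, are about the same. How wide is the gap, exactly? The barrier in electronic energy above the separated molecules at ωB97M-V/def2-TZVP//B3LYP-D3(BJ)/def2-SVP in the gas phase of the substituted carbon at substituted nitrogen path and that of the substituted carbon at terminal nitrogen path lie 0.6 kcal/mol apart, which counts as about the same. Does a gap of that width permit a verdict? The substituted carbon at substituted nitrogen path and the substituted carbon at terminal nitrogen path lie too close to name a winner. And the two triazoles, set against the starting molecules? The reaction energy in electronic energy between the separate, relaxed molecules of the two sides at ωB97M-V/def2-TZVP//B3LYP-D3(BJ)/def2-SVP in the gas phase on the substituted carbon at terminal nitrogen path, -76.9 kcal/mol, and that on the substituted carbon at substituted nitrogen path, -77.2 kcal/mol, are about the same.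

What, then, sets the two transition states apart? Position along the path has to be checked: the transition state is early in both paths. Next comes the balance between the two new bonds, for the path where the calculation states it: N2-C5 and N8-C4 are about equally far along at the transition state of the substituted carbon at terminal nitrogen path.

Charges are the remaining evidence, and each atom has to be compared with itself across the two paths. What about the methyl-bearing nitrogen? The charge on N2 at the transition state of the substituted carbon at substituted nitrogen path, -0.22 e, is more negative than that at the transition state of the substituted carbon at terminal nitrogen path, -0.19 e. And the terminal nitrogen? The charge on N8 at the transition state of the substituted carbon at terminal nitrogen path, -0.18 e, and that at the transition state of the substituted carbon at substituted nitrogen path, -0.16 e, are about the same. The alkyne carbons remain to be looked at. One saddle point has C4 with a charge of 0.01 e at the transition state of the substituted carbon at substituted nitrogen path and C5 with a charge of -0.22 e. The other has C4 with a charge of -0.03 e at the transition state of the substituted carbon at terminal nitrogen path and C5 with a charge of -0.20 e.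

One check is left for the sceptic: what do the barriers look like at the level that supplied the geometries? The barrier in electronic energy above the separated molecules at B3LYP-D3(BJ)/def2-SVP in the gas phase on the substituted carbon at terminal nitrogen path, 14.4 kcal/mol, is higher than that on the substituted carbon at substituted nitrogen path, 13.2 kcal/mol.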